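Take the reactant end of the path, where the azide `COC(=O)N=[N+]=[N-]` and the alkene `C=C(C)OCC` are still two separate molecules. The step as drawn, with the reacting atoms labelled, is `COC(=O)[N:8]=[N+:1]=[N-:6].CCO[C:2](C)=[CH2:3]>>CCO[C@@:2]1(C)[N:8](C(=O)OC)[N:1]=[N:6][CH2:3]1`. The step drawn here, read from left to right, is a 1,3-dipolar cycloaddition of an azide to an alkene.

Read the azide as a chain of three nitrogens. N8 is the one joined to the carbonyl carbon of the methyl ester group, N1 is the middle nitrogen with the formal plus charge, and N6 is the outer nitrogen with the formal minus charge. The alkene has two different ends. C2 carries the ethoxy group and a methyl group, and C3 is a plain methylene end.

The drawing asks for two new bonds, N8-C2 and N6-C3. N8 and N6 are the two ends of the azide chain and C2 and C3 are the two ends of the double bond, so a ring of five atoms closes: C2, N8, N1, N6 and C3. In the drawn product, N8 still holds the ester group and C2 still holds its ethoxy and methyl groups. N8-N1 drops to a single bond, C2-C3 drops to a single bond, and the one double bond in the ring lies between N1 and N6.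

The drawing alone gives me neither the height of the climb nor the way the two new bonds share the work. For that I follow the pairs N8 with C2 and N6 with C3 along the path. For all the numbers here, unless the sentence names something else, read every energy as electronic energy at B3LYP-D3(BJ)/def2-SVP in the gas phase and every barrier as measured from the complex of the two partners. By bond order is meant the Wiberg bond order in the IAO basis, by charge the IAO charge.

Now read the distances N8-C2 and N6-C3 at a point on the climb. 26% of the way along the stretch of the path in which the bonds change, the electronic energy at B3LYP-D3(BJ)/def2-SVP in the gas phase lies 14.3 kcal/mol above the complex of the two partners; N8-C2 measures 2.48 Å (bond order 0.12), N6-C3 measures 2.18 Å (0.31).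

Where does the transition state lie? The transition state comes at 34% of the stretch of the path in which the bonds change. How high is it? The calculation finds a 14.7 kcal/mol barrier above the complex of the two partners, in electronic energy at B3LYP-D3(BJ)/def2-SVP in the gas phase. A second calculation on that saddle point gives a 19.8 kcal/mol barrier above the complex of the two partners, in electronic energy at ωB97M-V/def2-TZVP//B3LYP-D3(BJ)/def2-SVP in the gas phase.

How far have the bond changes come at that point? Judged by how far the bond changes have come at the transition state, 30% on average (under 40% early, over 60% late), the transition state is early; the per cent of the stretch says where it lies on the way, which is another measure. Which of the two new bonds has come further there? At the transition state, N6-C3 is further along than N8-C2.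

And do N8-C2 and N6-C3 change together or one after the other? Along the path N8-C2 lags behind N6-C3. In numbers, N6-C3 reaches half of its change at 38% of the stretch of the path in which the bonds change, and N8-C2 reaches half of its change at 66% of that stretch. Along the path the bonds change in one stage.

Then read N8-C2 and N6-C3 again, on the way down. 74% of the way along the stretch of the path in which the bonds change, the electronic energy at B3LYP-D3(BJ)/def2-SVP in the gas phase lies 1.4 kcal/mol above the complex of the two partners; N8-C2 measures 1.98 Å (bond order 0.54), N6-C3 measures 1.51 Å (0.95).

At 74% of that stretch the path is not yet at its end: the energy there lies 23.0 kcal/mol above the minimum at the product end of the path. The calculation has a reaction energy that comes to -21.6 kcal/mol between the minima at the two ends of the path, in electronic energy at B3LYP-D3(BJ)/def2-SVP in the gas phase.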